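Looking at `C=C(O)[C:1](=[O:5])[CH2:8][CH:6]=C>>C=C(O)[C:1]([O:5][CH:6]=C)=[CH2:8]`, which bonds have to change, and how high is the barrier of this step?

C6-O5 has to be made and C6-C8 has to be broken. This step is classed by the bonds that change in it: a carbon-oxygen bond forms, a carbon-carbon bond breaks, a carbon-carbon single bond becomes a double bond and a carbon-oxygen double bond becomes a single bond; the other members are steps that start from one molecule, taken from two public data sets and computed anew, that share this pattern. The class takes in which changing bonds share an atom and leaves out all else in a structure; in size the members go up to 10 non-hydrogen atoms.

Take the reactant from its centre. C1 is a ketone carbon, doubly bonded to O5, and it carries two carbon groups. One of them is an allyl group: its methylene carbon C8 bears two hydrogens and a single bond to C6, and C6 bears one hydrogen and a double bond to a terminal methylene carbon. The other group on C1 is an enol unit, a carbon that holds a hydroxyl group and a double bond to a terminal methylene carbon of its own. The reactant is one molecule of eight non-hydrogen atoms, a ketone and an enol at once, and the product is an isomer of it.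

In the step, C6-C8 breaks and C6-O5 forms. In the same step, C1-C8 rises to a double bond and C1-O5 drops to a single bond. At the saddle point the reacting atoms C1, O5, C6 and C8 form a ring of four atoms. The product is an enol ether: O5 is the ether oxygen between C1 and C6, and C8 is a terminal methylene carbon on C1.

The two barriers told here count from the minimum at the reactant end of the path; in this class one molecule passes through the saddle point; all at B3LYP-D3(BJ)/def2-SVP, geometries and harmonic frequencies too, as an ideal gas at 298.15 K and 1 atm. To reach a free energy of activation the electronic barrier is corrected for zero-point energy, for thermal enthalpy and, through minus the temperature times its change, for entropy. The electronic barrier of this step, 85.1 kcal/mol, becomes 83.3 kcal/mol in free energy: the correction amounts to -1.8 kcal/mol. Among 244 steps of this class the correction runs from -3.2 kcal/mol to -0.4 kcal/mol in four cases of five, with -1.8 kcal/mol as its median; the step told here lies inside that range. With only the electronic barrier of a further step in hand: take off 1.8 kcal/mol, keep 1.4 kcal/mol as margin; at least four of five counted steps lay inside. On this step the rule predicts 83.3 kcal/mol, the calculation finds 83.3 kcal/mol, 0.0 kcal/mol away, inside the margin.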